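Three bonds have to be made or broken in `CC[CH2:9][C:8](=[O:5])[N-:1][N+:6](C)(C)C>>CC[CH2:9][N:1]=[C:8]=[O:5].C[N:6](C)C`: C9-N1 forms, while C9-C8 and N1-N6 break. The left side holds one molecule, `CC[CH2:9][C:8](=[O:5])[N-:1][N+:6](C)(C)C`, with a chain of three carbons, and C9 is the chain carbon bonded to the acyl carbon C8. C8 carries a double bond to O5 and a single bond to N1. N1 bears the formal negative charge and is bonded to N6, which bears the formal positive charge and three methyl groups. The two formal charges stand on neighbouring atoms, and the molecule is neutral overall. The right side holds two molecules, both free of formal charges. In `CC[CH2:9][N:1]=[C:8]=[O:5]` the chain is bonded through C9 to N1, and C8-N1 rises to a double bond. C8 keeps O5 and has no carbon neighbour left. In `C[N:6](C)C`, N6 has kept its three methyl groups and has parted from N1. N1 thus exchanges N6 for C9 as a neighbour, and C9 exchanges C8 for N1. The step drawn here, read from left to right, is a Curtius-type rearrangement of an N-acyl aminimide, the carbon group passing from the acyl carbon to nitrogen as the tertiary amine leaves.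

What follows is electronic energy at B3LYP-D3(BJ)/def2-SVP in the gas phase wherever nothing else is named, with each barrier counted from the minimum at the reactant end of the path. The bond orders are of Wiberg's kind, in the IAO basis and the charges are IAO charges. The atoms to watch are C9, which has to pass from C8 to N1, and N6, which has to leave N1. 3% into the stretch of the path in which the bonds change, the electronic energy at B3LYP-D3(BJ)/def2-SVP in the gas phase stands at 10.9 kcal/mol above the minimum at the reactant end of the path; C9-N1 is 2.35 Å long (bond order 0.03), C9-C8 is 1.56 Å long (0.91), N1-N6 is 1.67 Å long (0.82).

Where on the passage of C9 from C8 to N1 does the transition state lie? The transition state comes at 47% of the stretch of the path in which the bonds change. How high is that point? The climb comes out as a 32.5 kcal/mol barrier in electronic energy above the minimum at the reactant end of the path at B3LYP-D3(BJ)/def2-SVP in the gas phase, and as a 36.5 kcal/mol barrier in electronic energy above the minimum at the reactant end of the path at ωB97M-V/def2-TZVP//B3LYP-D3(BJ)/def2-SVP in the gas phase. How far have the bond changes come there? Judged by how far the bond changes have come at the transition state, 52% on average (under 40% early, over 60% late), the transition state is central; the per cent of the stretch says where it lies on the way, which is another measure. How does N1-N6 stand at that point against C9-N1 and C9-C8? At the transition state, N1-N6 is further along than C9-N1, and at the transition state, C9-C8 is less advanced than N1-N6. Along the whole path, do the bonds change together or one after the other? Along the path C9-N1 lags behind N1-N6, and along the path N1-N6 changes before C9-C8. N1-N6 is half changed at 32% of the stretch of the path in which the bonds change, C9-C8 is half changed at 48% of that stretch and C9-N1 is half changed at 58% of that stretch. Along the path the bonds change in one stage.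

C9, N1 and N6 come up for a second look. 74% into the stretch of the path in which the bonds change, the electronic energy at B3LYP-D3(BJ)/def2-SVP in the gas phase stands at 15.7 kcal/mol above the minimum at the reactant end of the path; C9-N1 is 1.76 Å long (bond order 0.69), C9-C8 is 1.98 Å long (0.17), N1-N6 is 2.53 Å long (0.02). The point at 74% of that stretch is not the path's end: its energy stands 43.1 kcal/mol above the minimum at the product end of the path. The calculation arrives at a reaction energy in electronic energy between the minima at the two ends of the path at B3LYP-D3(BJ)/def2-SVP in the gas phase that comes to -27.4 kcal/mol.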